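In the step `C[C:2]#[N+][CH-:4]/[C:9](C)=[C:8](/C=O)[CH3:3]>>C/[CH:2]=N/[CH:4]=[C:9](/C)[C:8](C=O)=[CH2:3]`, H3-C2 has to form and H3-C3 has to break. As drawn, from left to right, this step is a [1,6] shift of hydrogen from a methyl group, cis to the dipole on the far carbon of the vinyl group, to the nitrile carbon of a C-vinyl nitrile ylide, giving a 2-azatriene. H3 starts on the methyl carbon C3, which is bonded to C8. C8 also carries the formyl group and is double-bonded to C9. C9 bears a methyl group and is joined to the ylide carbon C4, which is bonded to the nitrogen; at the other end of the dipole stands the nitrile carbon C2, with its own methyl group. In the drawn product, C3-C8 rises to a double bond, C9-C4 rises to a double bond, C8-C9 drops to a single bond and the triple bond between C2 and the nitrogen drops to a double bond. The migration of H3 runs between H3-C3 measuring 1.11 Å at the reactant end of the path and H3-C2 measuring 1.11 Å at the product end of the path. Where between C3 and C2 does H3 stand at the saddle point? The optimised structure there has lengths of 1.41 Å for H3-C2 and 1.29 Å for H3-C3 at the transition state. In what follows, the charges are IAO charges and the bond orders are of Wiberg's kind, in the IAO basis, at B3LYP-D3(BJ)/def2-SVP. How far has each bond to H3 travelled? The saddle point carries a bond order of 0.39 for H3-C2 at the transition state and a bond order of 0.54 for H3-C3. H3-C2 has covered 42% of the way to its product bond order, and H3-C3 has covered 44% of the way to its product bond order. At the transition state, H3-C3 and H3-C2 are about equally far along. What has happened in the carbon chain meanwhile? The same structure has a bond order of 1.23 for C3-C8 at the transition state, a bond order of 1.37 for C9-C4 and a bond order of 1.37 for C8-C9. This is a central transition state, and the path has a single stage. What charge does H3 carry on its way across? The calculation places a charge of 0.12 e on H3 at the reactant end of the path and a charge of 0.12 e on H3 at the transition state. How high is the climb to this saddle point, and where does the step end? Here, unless something else is named, barriers are counted from the minimum at the reactant end of the path and given in electronic energy, in the gas phase, at ωB97M-V/def2-TZVP//B3LYP-D3(BJ)/def2-SVP. The climb comes out as a barrier of 12.6 kcal/mol above the minimum at the reactant end of the path, in electronic energy at ωB97M-V/def2-TZVP//B3LYP-D3(BJ)/def2-SVP in the gas phase. The step ends with a reaction energy of -21.4 kcal/mol between the minima at the two ends of the path, in electronic energy at ωB97M-V/def2-TZVP//B3LYP-D3(BJ)/def2-SVP in the gas phase.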